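The bonds to be made in `C/[N:5]=[N+:9](\C)[N-:4]C(=O)C(F)(F)F.C1CC1[CH:7]=[CH2:6]>>C[N:5]1[N:9](C)[N:4](C(=O)C(F)(F)F)[CH2:6][C@@H:7]1C1CC1` are N5-C7 and N4-C6, and the drawing shows none that breaks. The step drawn here, read from left to right, is a 1,3-dipolar cycloaddition of an azimine to an alkene. The three-nitrogen chain of the left-hand molecule runs from N5 through N9 to N4, with a double bond between N5 and N9. N5 and N9 each carry a methyl group, and N9 bears the formal positive charge. N4 bears the formal negative charge and the trifluoroacetyl group. In the alkene, C7 carries the cyclopropyl ring and C6 is the methylene end. N5 attaches to C7, the substituted carbon, and N4 attaches to C6, the unsubstituted one. In the product the formal charges are gone, N5-N9 drops to a single bond, C7-C6 drops to a single bond, and N5, N9, N4, C6 and C7 make up a ring of five atoms. The methyl groups stay on N5 and N9, the trifluoroacetyl group stays on N4, and the cyclopropyl ring stays on C7, a stereocentre in the product as drawn.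

The saddle point in question is the exo one, with the reacting atoms in a ring of five atoms. How high does it lie above the separated molecules? Does one number describe it, or does the figure change with the level of theory on identical geometries? And where does the step end?

To fix the terms, energies are given in electronic energy at ωB97M-V/def2-TZVP//B3LYP-D3(BJ)/def2-SVP in the gas phase, unless something else is named, and a barrier is counted from the separated molecules. The calculation finds a barrier of 10.1 kcal/mol in electronic energy above the separated molecules at ωB97M-V/def2-TZVP//B3LYP-D3(BJ)/def2-SVP in the gas phase for the exo transition state. The next question is what the other levels make of the same saddle point. Side by side, on the geometries optimised at B3LYP-D3(BJ)/def2-SVP, the saddle point's and those of the minima on both sides, the barrier in electronic energy above the separated molecules in the gas phase comes to 2.4 kcal/mol at B3LYP-D3(BJ)/def2-SVP, 8.3 kcal/mol at M06-2X/6-311+G(d,p), 5.0 kcal/mol at M06-2X/6-31G(d), 9.2 kcal/mol at ωB97X-D/6-311+G(d,p) and 10.1 kcal/mol at ωB97M-V/def2-TZVP. Three of these entries can be referred to the level that supplied the geometries. For the first comparison, in electronic energy in the gas phase, the change from B3LYP-D3(BJ)/def2-SVP to M06-2X/6-311+G(d,p)//B3LYP-D3(BJ)/def2-SVP raises the barrier, counted from the separated molecules, by 5.9 kcal/mol. The other two comparisons start from the same reference: in one, in electronic energy in the gas phase, the change from B3LYP-D3(BJ)/def2-SVP to M06-2X/6-31G(d)//B3LYP-D3(BJ)/def2-SVP raises the barrier, counted from the separated molecules, by 2.6 kcal/mol, and in the other, in electronic energy in the gas phase, the change from B3LYP-D3(BJ)/def2-SVP to ωB97X-D/6-311+G(d,p)//B3LYP-D3(BJ)/def2-SVP raises the barrier, counted from the separated molecules, by 6.8 kcal/mol.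

What remains is where the step leads. The step shows a -38.7 kcal/mol reaction energy in electronic energy between the minima at the two ends of the path at ωB97M-V/def2-TZVP//B3LYP-D3(BJ)/def2-SVP in the gas phase. The path shows a -34.3 kcal/mol reaction energy in electronic energy between the minima at the two ends of the path at B3LYP-D3(BJ)/def2-SVP in the gas phase.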